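Let us start with what sits where on the board: `FC(F)(F)[C:7]([C:9]1=[C:3]([CH3:2])CCCC1)=[O:6]>>FC(F)(F)/[C:7](=[C:9]1\CCCC[C:3]1=[CH2:2])[OH:6]`. C2 is a methyl group on the ring carbon C3, and H2 is one of its hydrogens. C3 is joined by the ring double bond to C9. C9 carries the carbonyl carbon C7, which bears O6 and the trifluoromethyl group. The ring has six carbons as drawn.

A word on how we talk about bonds today: by bond order is meant the Wiberg bond order in the IAO basis, by charge the IAO charge.

Reading across the arrow, H2-O6 forms and H2-C2 breaks. In the drawing, C2-C3 rises to a double bond, C3-C9 drops to a single bond, C9-C7 rises to a double bond and C7-O6 drops to a single bond. On the right we see a methylene end on C3, and O6 now carries the former H2.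

As drawn, from left to right, this step is a [1,5] sigmatropic shift of hydrogen from a methyl group, cis to the carbonyl group, to the oxygen of an enone or enal, giving a dienol.

What would we have said from the drawing alone? From the structures one would expect a single concerted event with no intermediate or second phase. The forecaster reasoned that the carbon-hydrogen bond would stretch as the oxygen-hydrogen bond formed, and that neither change would precede the other. It expected H2 to sit roughly midway between C2 and O6 at the saddle point, and it judged that the transition state should be central. The forecaster reasoned that the barrier should come from H2 travelling between two atoms that are not bonded partners. It expected the trifluoromethyl group on C7 to lower that barrier somewhat.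

Now we walk the path, and for the energies, the setting, unless another is named: electronic energy, B3LYP-D3(BJ)/def2-SVP, the gas phase, with a barrier measured from the minimum at the reactant end of the path.

The blind forecast that the path would run in one stage holds: the path has a single stage.

Where does the transition state lie? The transition state comes at 42% of the stretch of the path in which the bonds change.

The atom to watch there is H2, between C2 and O6. 42% into the stretch of the path in which the bonds change, the electronic energy at B3LYP-D3(BJ)/def2-SVP in the gas phase stands at 28.3 kcal/mol above the minimum at the reactant end of the path; H2-O6 is 1.22 Å long (bond order 0.43), H2-C2 is 1.40 Å long (0.42).

On position, the blind forecast that the transition state would be central holds: the two forming and breaking bonds have made 55% of their change in bond order at the transition state, on average: by that measure (under 40% early, over 60% late) it is central; where it lies on the way, in per cent of the stretch, is another measure.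

Do H2-C2 and H2-O6 change together or one after the other? H2-C2 is half changed at 39% of the stretch of the path in which the bonds change, and H2-O6 is half changed at 41% of that stretch. At the transition state, H2-C2 and H2-O6 are about equally far along. The blind forecast that the two bonds would change together along the path is left without a verdict here.

How high is the climb to this saddle point? The calculation gives a 31.2 kcal/mol barrier in electronic energy above the minimum at the reactant end of the path at ωB97M-V/def2-TZVP//B3LYP-D3(BJ)/def2-SVP in the gas phase. Beside it stands a 28.3 kcal/mol barrier in electronic energy above the minimum at the reactant end of the path at B3LYP-D3(BJ)/def2-SVP in the gas phase. The blind forecast of 33.0 kcal/mol for the barrier in electronic energy above the minimum at the reactant end of the path at B3LYP-D3(BJ)/def2-SVP in the gas phase came out 4.7 kcal/mol too high.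

Beyond the saddle point we read H2-O6 and H2-C2 again. 93% into the stretch of the path in which the bonds change, the electronic energy at B3LYP-D3(BJ)/def2-SVP in the gas phase stands at 18.7 kcal/mol above the minimum at the reactant end of the path; H2-O6 is 0.98 Å long (bond order 0.76), H2-C2 is 1.87 Å long (0.08).

The path goes on beyond the point at 93% of that stretch: the energy there is still 4.0 kcal/mol above the minimum at the product end of the path. The step has a reaction energy that comes to 14.7 kcal/mol in electronic energy between the minima at the two ends of the path at B3LYP-D3(BJ)/def2-SVP in the gas phase.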